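Look at the board and read the groups at the reacting atoms straight from the drawing: `C=C/[CH:3]=[N+:4](/C)[O-:5].CC(=O)[C:8]#[CH:1]>>C=C[C@@H:3]1[N:4](C)[O:5][CH:1]=[C:8]1C(C)=O`. The step drawn here, read from left to right, is a 1,3-dipolar cycloaddition of a nitrone to an alkyne. What do you see at the carbon of the nitrone, C3? You see a vinyl group and one hydrogen. At N4 you have a methyl group and the formal positive charge, and O5 has the formal negative charge. Now turn to the other molecule on the left, `[CH:1]#[C:8]C(C)=O`. What does its triple bond bear? C8 has an acetyl group, and C1, the terminal carbon, has a hydrogen. On the right stands a single molecule, `C=C[C@H:3]1[C:8](C(C)=O)=[CH:1][O:5][N:4]1C`. Which bonds are new there? C3-C8 forms, joining the nitrone carbon to the carbon with the acetyl group, and O5-C1 forms, joining the oxygen to the terminal carbon. What is gone? As drawn, no bond breaks outright: C3-N4 drops to a single bond, and C8-C1 drops from triple to double. What do you get in the product? You get a ring of five atoms, and the formal charges of the left side are gone. C3 is now a stereocentre, and the drawing gives it one configuration. Everything here is at B3LYP-D3(BJ)/def2-SVP in the gas phase, the geometries and harmonic frequencies too; the class is one in which two molecules become one; each reaction energy is the difference between the separate, relaxed molecules of the two sides: what the product side has, less what the reactant side has. This step's reaction energy: -51.5 kcal/mol in electronic energy, -47.4 kcal/mol with zero-point energy; the correction is +4.1 kcal/mol. The correction is a change in zero-point energy, the energy that every vibration keeps even at absolute zero: where two molecules join, part of their translation and rotation turns into new vibrations, which add to the product side's zero-point energy. Taking every class together, over 22,029 computed steps in which two molecules become one, none larger than 28 non-hydrogen atoms, the corrections centre on a median of +4.5 kcal/mol, with four in five between +3.4 kcal/mol and +5.6 kcal/mol; so a step of no known class is estimated by its electronic reaction energy plus 4.5 kcal/mol, with 1.1 kcal/mol as the margin. That count is mostly of cycloadditions, though, and a whole class of any kind can lie outside its margin. Set apart as this class, 424 counted steps show a median correction of +3.9 kcal/mol, with +3.3 kcal/mol to +4.3 kcal/mol for four in five; the step told here stands inside that range. For a further step of the class: add 3.9 kcal/mol to its electronic reaction energy to obtain the one with zero-point energy; margin 0.6 kcal/mol (how far that range reaches from its median); it is the correction's spread that the margin measures: how accurate the reaction energy is at this level is another matter. Here the rule by the count of molecules yields -47.0 kcal/mol and the calculation -47.4 kcal/mol: a gap of 0.4 kcal/mol, inside that rule's margin of 1.1 kcal/mol. With the class's median instead, -51.5 kcal/mol plus 3.9 kcal/mol makes -47.6 kcal/mol, 0.2 kcal/mol away from the computed -47.4 kcal/mol, inside the class's margin of 0.6 kcal/mol; on this step the class's rule is the closer of the two.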